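Start with what is drawn and trust nothing else: `C[S:8]Cc1cc(F)cc(F)c1.C[CH:7](C)[Br:5]>>C[S@+:8](Cc1cc(F)cc(F)c1)[CH:7](C)C.[Br-:5]`. S8 carries a methyl group and a benzyl group, and the ring of that benzyl group bears two fluorine atoms. C7 carries two methyl groups, one hydrogen and Br5. What has to change? S8-C7 forms and C7-Br5 breaks. S8 has two carbon neighbours on the left and three on the right, where it bears a positive formal charge. Br5 ends as a bromide ion with a negative charge. As drawn, from left to right, this step is a bimolecular alkylation of a sulfide by an alkyl halide to a sulfonium salt.

What would a forecaster make of this from the structures alone? One would expect a single displacement, with both bond changes in one stage. The forecaster reasoned that the fluorine atoms should slightly weaken S8 as a nucleophile. It thought that the two methyl groups on C7 should make that carbon harder to reach and raise the barrier. The forecaster argued that a neutral pair going over to an ion pair should add to that barrier as well. The forecaster pictured a transition state that should sit late, toward the charged product side. It reasoned that C7-Br5 should change before S8-C7.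

Each of those claims can now be put to the test on S8, C7 and Br5. Before any height is taken on trust, the terms must be fixed: what follows is electronic energy at B3LYP-D3(BJ)/ma-def2-SVP (with p functions on hydrogen) in a conductor-like polarizable continuum model of acetonitrile wherever nothing else is named, with each barrier counted from the complex of the two partners; the geometries were optimised in that medium too. The bond orders are of Wiberg's kind, in the IAO basis and the charges are IAO charges.

Where, then, does the saddle point sit? The transition state lies at 48% of the stretch of the path in which the bonds change. How far has S8 come to C7 there, and what is left of C7-Br5? 48% into the stretch of the path in which the bonds change, the electronic energy at B3LYP-D3(BJ)/ma-def2-SVP (with p functions on hydrogen) in a conductor-like polarizable continuum model of acetonitrile stands at 16.0 kcal/mol above the complex of the two partners; S8-C7 is 2.67 Å long (bond order 0.28), C7-Br5 is 2.71 Å long (0.35). The blind forecast that the transition state would be late does not hold: judged by how far the bond changes have come at the transition state, 46% on average (under 40% early, over 60% late), the transition state is central; the per cent of the stretch says where it lies on the way, which is another measure.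

How high is that saddle point above the two partners? The calculation offers a 22.3 kcal/mol barrier in electronic energy above the complex of the two partners at ωB97M-V/def2-TZVP//B3LYP-D3(BJ)/ma-def2-SVP (with p functions on hydrogen) in a conductor-like polarizable continuum model of acetonitrile. The path's own figure is a 16.0 kcal/mol barrier in electronic energy above the complex of the two partners at B3LYP-D3(BJ)/ma-def2-SVP (with p functions on hydrogen) in a conductor-like polarizable continuum model of acetonitrile. The blind forecast of 27.0 kcal/mol for the barrier in electronic energy above the complex of the two partners at B3LYP-D3(BJ)/ma-def2-SVP (with p functions on hydrogen) in a conductor-like polarizable continuum model of acetonitrile was 11.0 kcal/mol too high.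

And do S8-C7 and C7-Br5 change together, or one after the other? At the transition state, S8-C7 is less advanced than C7-Br5. Along the stretch, C7-Br5 reaches half of its change at 39% of the stretch of the path in which the bonds change, and S8-C7 reaches half of its change at 62% of that stretch. On the sequence, the blind forecast that C7-Br5 would change before S8-C7 along the path has the numbers leaning in its favour: they put C7-Br5 ahead, though not by enough on every measure for a firm call. For the shape of the path, the forecast that the path would run in one stage holds: along the path the bonds change in one stage.

One more look at S8 and Br5: what remains of their links to C7 where the stretch runs out? 100% into the stretch of the path in which the bonds change, the electronic energy at B3LYP-D3(BJ)/ma-def2-SVP (with p functions on hydrogen) in a conductor-like polarizable continuum model of acetonitrile stands at 0.9 kcal/mol above the complex of the two partners; S8-C7 is 2.03 Å long (bond order 0.84), C7-Br5 is 3.23 Å long (0.03). The point at 100% of that stretch is not the path's end: its energy stands 9.4 kcal/mol above the minimum at the product end of the path. The calculation finds a -8.5 kcal/mol reaction energy in electronic energy between the minima at the two ends of the path at B3LYP-D3(BJ)/ma-def2-SVP (with p functions on hydrogen) in a conductor-like polarizable continuum model of acetonitrile.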